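`FC(F)(F)[C:8]1=[C:4](C(F)(F)F)[C@@:2]2(C3CC3)O[C@@H:9]1[CH:1]=[CH:6]2>>FC(F)(F)[C:8]#[C:4]C(F)(F)F.C1CC1[c:2]1o[cH:9][cH:1][cH:6]1`

`Fc1cccc([C@:2]23O[C@H:9]([CH:1]=[CH:6]2)[C:8](C(F)(F)F)=[C:4]3C(F)(F)F)c1>>Fc1cccc(-[c:2]2o[cH:9][cH:1][cH:6]2)c1.FC(F)(F)[C:8]#[C:4]C(F)(F)F`

Each of the two reactions drawn here, read from left to right, is a retro-Diels-Alder loss of an alkyne from a 7-oxanorbornadiene to a furan.

Same in both: the bicyclic core. The bridgeheads C2 and C9 are linked by three bridges: the oxygen; C6 and C1, double-bonded to each other; and C4 and C8, also double-bonded to each other, each carrying a trifluoromethyl group. C2 is bonded to C4 and C6, and C9 to C8 and C1. C9 carries a hydrogen.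

Bond changes, same for both: C2-C4 and C9-C8 break, and no bond forms between atoms that were unbonded. C8-C4 goes from double to triple. C2-C6 rises to a double bond, C1-C9 rises to a double bond, and C6-C1 drops to a single bond. The bridging oxygen stays bonded to both bridgeheads.

The one change is the group on C2, so it stands directly on a reacting atom, the bridgehead that loses its bond to C4. In the cyclopropyl member this group is a cyclopropyl ring, attached through one ring carbon. In the 3-fluorophenyl member it is a phenyl ring, also attached through one ring carbon, with fluorine meta to that link.

Products: each reaction releases the same alkyne, with a trifluoromethyl group on each of C4 and C8, plus a furan that keeps the varied group on C2, next to the ring oxygen. That furan ring has five atoms, four carbons and one oxygen.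

The numbers compared are electronic energies at B3LYP-D3(BJ)/def2-SVP; each structure is the one optimised in the gas phase, and the solvent model is laid on it by a single point; at 1.0 kcal/mol or less a gap counts as too close to call; either member's barrier starts from the reactant at its lowest located minimum.

In the gas phase, the cyclopropyl member has a barrier of 31.1 kcal/mol and the 3-fluorophenyl member one of 28.6 kcal/mol: the 3-fluorophenyl member has the lower one, by 2.5 kcal/mol.

In a conductor-like polarizable continuum model of acetonitrile one finds a barrier of 31.1 kcal/mol for the cyclopropyl member and of 28.6 kcal/mol for the 3-fluorophenyl member; the gap is 2.5 kcal/mol, and the lower barrier is the 3-fluorophenyl member's.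

The barriers move by 0.0 kcal/mol for the cyclopropyl member and by 0.0 kcal/mol for the 3-fluorophenyl member between the gas phase and the conductor-like model of acetonitrile; the gap, the 3-fluorophenyl member's barrier less the cyclopropyl member's, stays at -2.5 kcal/mol: no move, to the tenth.

With 202 pairs of 157 reactions of this class counted, a gap moves by 0.3 kcal/mol in the median where a barrier moves by 0.2 kcal/mol (sizes alone), and by 0.5 kcal/mol or less in eight pairs of ten; counted over the 95 pairs whose gap is called in the gas phase: the same order in the conductor-like model of acetonitrile in 90, the other order in none, too close to call in 5; the count holds this pair too.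

When a further pair of the class is taken up, the estimate of the gap in the conductor-like model of acetonitrile is the gap in the gas phase, to within 0.5 kcal/mol in eight cases of ten; against a gap's 0.3 kcal/mol, a barrier's own median move is 0.2 kcal/mol: no more; none of these numbers says how accurate the continuum model is.

With 0.0 kcal/mol, the move of this pair's gap lies within the 0.5 kcal/mol that eight of ten keep; and the order stands: the lower barrier is the 3-fluorophenyl member's in the gas phase and in the conductor-like model of acetonitrile.

How often such an estimate holds was counted on some computed cases of the class; for further cases it may hold less often.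

On the same geometries the more reliable ωB97M-V/def2-TZVP gives gas-phase barriers of 37.3 kcal/mol for the cyclopropyl member and 35.7 kcal/mol for the 3-fluorophenyl member.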